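A: Begin with what the forecaster could see. It had the two drawn structures, `C/[C:5](=[CH:8]\[NH2:6])N=O` and `CC([C-]=[NH2+])N=O`, the list of changing bonds, the level and the medium. It saw no energy, no length and no bond order of the calculation.

B: And what do the drawings alone say?

A: H8 sits on C8, the carbon that bears the amino nitrogen N6. C5 next to it carries the methyl group and the nitroso group. C8-H8 breaks and C5-H8 forms. In the product C5 has four single bonds, C8 is drawn with a negative formal charge and N6 with a positive one.

B: So a hydrogen moves from one carbon to its neighbour. How did the forecaster get from there to a barrier?

A: The forecaster reasoned that the hydrogen would have to pass through a bridging arrangement bound to both carbons at once. It thought that such a passage should be intrinsically difficult. The forecaster argued that the nitroso group would do nothing for a hydrogen arriving at C5. The amino group was expected to help only by becoming an iminium, which the forecaster judged to be the very separation of charge that should cost energy without a medium around it.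

B: And the position of the saddle point?

A: The forecaster assumed that the charge-separated product would lie high. From that it inferred that the transition state should be late. The forming bond was expected to be already fairly short, and the breaking bond was expected to be considerably stretched.

B: Then to the calculation. Geometry to begin with: what ring do the reacting atoms make?

A: C5, C8 and H8 close a three-membered ring at the saddle point, and N6 stands outside it. For the arriving side the optimised structure has a C5-H8 distance of 1.33 Å at the transition state. On that length, the forecast of 1.30 Å for C5-H8 is 0.03 Å shorter than the calculated value and counts as a hit.

B: The departing side?

A: There the same structure shows a C8-H8 distance of 1.33 Å, starting from a C8-H8 distance of 1.10 Å at the reactant end of the path. The blind forecast of 1.42 Å for C8-H8 at the transition state is 0.09 Å longer than the calculated value and counts as a hit.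

B: Lengths are one measure. How far have the bonds come electronically?

A: A convention is needed here: by bond order is meant the Wiberg bond order in the IAO basis, by charge the IAO charge, at B3LYP-D3(BJ)/def2-SVP. In these terms the hydrogen carries a bond order of 0.43 for C5-H8 at the transition state and a bond order of 0.43 for C8-H8. Measured against the end points, the two forming and breaking bonds have made 51% of their change in bond order on average.

B: Where on the path does that put the saddle point?

A: As to its position, the blind forecast that the transition state would be late does not hold: this is a central transition state.

B: What about the two bonds that only change their order?

A: The computed values are a bond order of 1.39 for N6-C8 at the transition state and a bond order of 1.31 for C5-C8.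

B: Does the path have any pause in it?

A: The path has a single stage, and the saddle point has a single imaginary frequency of 1411i cm-1.

B: Now the energies. Under which convention?

A: For everything that comes now, the level is ωB97M-V/def2-TZVP//B3LYP-D3(BJ)/def2-SVP in the gas phase and the energies are given in electronic energy, unless something else is named; a barrier is counted from the minimum at the reactant end of the path. The two minima are separated by a 40.1 kcal/mol reaction energy in electronic energy between the minima at the two ends of the path at ωB97M-V/def2-TZVP//B3LYP-D3(BJ)/def2-SVP in the gas phase.

B: And the height of the climb itself?

A: The calculation arrives at a barrier in electronic energy above the minimum at the reactant end of the path at ωB97M-V/def2-TZVP//B3LYP-D3(BJ)/def2-SVP in the gas phase that comes to 68.8 kcal/mol. Set against this number, the blind forecast of 55.0 kcal/mol for the barrier in electronic energy above the minimum at the reactant end of the path at ωB97M-V/def2-TZVP//B3LYP-D3(BJ)/def2-SVP in the gas phase lies 13.8 kcal/mol under the calculated value.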